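`O=C1CC/[N+:8](=[CH:6]\c2ccccc2)[N-:2]1.[CH2:7]=[O:1]`

Two bonds have to be made, C6-C7 and N2-O1, and the step on our board is `O=C1CC/[N+:8](=[CH:6]\c2ccccc2)[N-:2]1.[CH2:7]=[O:1]>>O=C1CC[N:8]2[C@H:6](c3ccccc3)[CH2:7][O:1][N:2]12`. Nothing here is drawn as breaking outright: C6-N8 drops to a single bond, and C7-O1 drops to a single bond. The step drawn here, read from left to right, is a 1,3-dipolar cycloaddition of an azomethine imine to a carbonyl group. This way round is one of two ways in which these two partners could add; calculation alone does not settle which way such partners take in an experiment.

Let us read the left side slowly. In `O=C1CC/[N+:8](=[CH:6]\c2ccccc2)[N-:2]1` we see a five-membered ring with a carbonyl group in it. N2 carries the negative charge and is bonded to N8 and to the carbonyl carbon of that ring. N8 carries the positive charge and is double-bonded to C6, and C6 bears the phenyl group. The three atoms C6, N8 and N2 form a chain, and its two ends are C6 and N2. The other partner, `[CH2:7]=[O:1]`, brings C7 and O1, joined by their double bond. C6 has to find C7, and N2 has to find O1.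

Now the right side. In `O=C1CC[N:8]2[C@H:6](c3ccccc3)[CH2:7][O:1][N:2]12` we count two five-membered rings that share one bond. C6 is bonded to N8, C7, the phenyl group and its hydrogen, and N2 is bonded to N8, O1 and the carbonyl carbon. Neither nitrogen carries a formal charge any longer.

What we have to settle is how the two new bonds come about on the way from left to right. Before we walk along the path, a word on our conventions: the setting, unless another is named: electronic energy, B3LYP-D3(BJ)/def2-SVP, the gas phase, with a barrier measured from the complex of the two partners. Throughout, by bond order is meant the Wiberg bond order in the IAO basis.

Where along the path does the transition state lie? The transition state comes at 65% of the stretch of the path in which the bonds change. At that saddle point we keep our eyes on C6 with C7 and on N2 with O1: at 65% of the stretch of the path in which the bonds change, the electronic energy at B3LYP-D3(BJ)/def2-SVP in the gas phase is 25.2 kcal/mol above the complex of the two partners, with C6-C7 at 1.74 Å (bond order 0.70), N2-O1 at 2.12 Å (0.33). The climb comes out as a 25.2 kcal/mol barrier at B3LYP-D3(BJ)/def2-SVP in the gas phase, in electronic energy, above the complex of the two partners. Right beside it, the calculation has a 24.7 kcal/mol barrier at ωB97M-V/def2-TZVP//B3LYP-D3(BJ)/def2-SVP in the gas phase, in electronic energy, above the complex of the two partners.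

How far have C6-C7 and N2-O1 come in bond order at the transition state? At the transition state the two forming bonds stand, on average, at 57% of their change in bond order; under 40% counts as early and over 60% as late, so it is central; the per cent of the stretch measures something else, the place on the way.

Do C6-C7 and N2-O1 change together, or one after the other? Along the path N2-O1 lags behind C6-C7. Following each bond on its own, C6-C7 has made half of its change by 53% of the stretch of the path in which the bonds change, and N2-O1 has made half of its change by 72% of that stretch. The path has a single stage.

Back to our two pairs, C6 with C7 and N2 with O1: at 100% of the stretch of the path in which the bonds change, the electronic energy at B3LYP-D3(BJ)/def2-SVP in the gas phase is 23.3 kcal/mol above the complex of the two partners, with C6-C7 at 1.57 Å (bond order 0.93), N2-O1 at 1.63 Å (0.74). The point at 100% of that stretch is not the path's end: its energy stands 2.1 kcal/mol above the minimum at the product end of the path. The step carries a reaction energy of 21.2 kcal/mol at B3LYP-D3(BJ)/def2-SVP in the gas phase, in electronic energy, between the minima at the two ends of the path. On the same geometries the more reliable ωB97M-V/def2-TZVP gives this step a reaction energy of +12.3 kcal/mol.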